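All the forecaster could see were the two drawn structures and the bonds that change; it could see no energy, no length and no bond order. A chemist looking at the same drawing starts with the atoms. Partner A is `O=[C:8]=[CH:2]Br`, which bears C2 and C8, and partner B is `CCC[CH:1]=[O:9]`, which bears C1 and O9. Bromine sits on C2, and C8 carries an oxygen that stays outside the ring as a carbonyl. C1 carries the propyl chain and is double-bonded to O9. Two bonds form, C2-C1 and C8-O9, while C2-C8 and C1-O9 each drop to a single bond. The drawn product has a four-membered ring with one oxygen in it. C2 keeps its bromine and C1 keeps its propyl chain.

The forecaster reasoned that C8 would be the electrophilic site of partner A, with O9 as the natural nucleophile. It reasoned that the bromine would pull electron density away and make partner A a better electrophile. It expected C8-O9 to be the advanced bond at the transition state, and it expected C2-C1 to stay long and lag, closing as C2 swings in. The forecaster argued that the barrier in free energy should carry an entropic penalty on top of a moderate electronic barrier because two molecules combine. The forecaster concluded that a mean of the advanced bond and the lagging one would make the transition state central.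

Now the top of the pass. The optimised structure there has a single imaginary frequency of 286i cm-1. How long is each new bond at that point? For the carbon-carbon contact, the calculation has a C2-C1 distance of 2.53 Å at the transition state. The forecast of 2.35 Å for C2-C1 came out 0.18 Å too short. The carbon-oxygen contact comes in with a C8-O9 distance of 1.57 Å. The forecast of 1.75 Å for C8-O9 came out 0.18 Å too long. Once the ring has closed, the path ends with a C2-C1 distance of 1.55 Å at the product end of the path and a C8-O9 distance of 1.36 Å.

Lengths are one way to read a forming bond, and bond orders are another. The charges are IAO charges and the bond orders are of Wiberg's kind, in the IAO basis. The two new bonds stand at C2-C1 with a bond order of 0.28 at the transition state and C8-O9 with a bond order of 0.65. The two bonds that start out double show C2-C8 with a bond order of 1.32 and C1-O9 with a bond order of 1.37. Counted as progress, C2-C1 has made 29% of its change in bond order, while C8-O9 has made 62% of its change in bond order. The two forming bonds have made 45% of their change in bond order on average, and the structure has a synchronicity of 0.64 at the transition state. The blind forecast that the transition state would be central holds: this is a central transition state. Along the path the bonds change in one stage, and along the path C2-C1 lags behind C8-O9. The motion across the pass divides between the two contacts: C2-C1 makes up 58% of the stretching of the two forming bonds in the imaginary mode, and C8-O9 makes up 42% of the stretching of the two forming bonds in the imaginary mode.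

Then the charge. Partner B has given up 0.19 e of charge at the transition state, and partner A has taken up 0.19 e of charge at the transition state. On the aldehyde side, the path takes O9 from a charge of -0.38 e on O9 at the reactant end of the path to a charge of -0.30 e on O9 at the transition state. It takes C1 from a charge of 0.27 e on C1 at the reactant end of the path to a charge of 0.24 e on C1 at the transition state.

What does it cost to bend the two molecules into the shape they have at the top of the pass? Here the energies begin. The level is B3LYP-D3(BJ)/def2-SVP in the gas phase and the energies are given in free energy (harmonic, 1 atm), unless something else is named; a barrier is counted from the separated molecules. On that bill, the electronic distortion energy of partner B at B3LYP-D3(BJ)/def2-SVP in the gas phase, 8.9 kcal/mol, is smaller than that of partner A, 33.1 kcal/mol. Against it stands an electronic interaction energy of -22.2 kcal/mol between the two distorted partners at the transition state at B3LYP-D3(BJ)/def2-SVP in the gas phase. The ring closure as a whole comes with a -17.7 kcal/mol reaction energy in free energy (harmonic, 1 atm) between the separate, relaxed molecules of the two sides at B3LYP-D3(BJ)/def2-SVP in the gas phase.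

What do the frontier orbitals look like? Partner A has the HOMO of partner A at -6.5 eV and the LUMO of partner A at -2.3 eV. Partner B has the HOMO of partner B at -6.9 eV and the LUMO of partner B at -0.7 eV. Across the two partners, the gap from the HOMO of partner B to the LUMO of partner A, 4.6 eV, is smaller than the gap from the HOMO of partner A to the LUMO of partner B, 5.8 eV.

That leaves the height of the pass. On the electronic side the calculation has a barrier of 19.9 kcal/mol in electronic energy above the separated molecules at B3LYP-D3(BJ)/def2-SVP in the gas phase. As free energy, the climb comes out as a barrier of 33.8 kcal/mol in free energy (harmonic, 1 atm) above the separated molecules at B3LYP-D3(BJ)/def2-SVP in the gas phase. The blind forecast of 30.0 kcal/mol for the barrier in free energy (harmonic, 1 atm) above the separated molecules at B3LYP-D3(BJ)/def2-SVP in the gas phase came out 3.8 kcal/mol too low.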